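Put yourself in the forecaster's seat. You are handed the structures, the list of bonds that change, the level, the medium and the question. No computed number is in your hands: no energy, no length, no bond order. So begin where the forecaster began, with the drawing.

Here is the step: `C[N+:5](=[CH2:4])[CH2-:1].CO/[CH:3]=[CH:2]/C>>CO[C@@H:3]1[CH2:1][N:5](C)[CH2:4][C@H:2]1C`.

The step drawn here, read from left to right, is a 1,3-dipolar cycloaddition of an azomethine ylide to an alkene.

Partner A is `[CH2:4]=[N+:5]([CH2-:1])C`, which bears C1, C4 and N5, and partner B is `C/[CH:2]=[CH:3]/OC`, which bears C2 and C3.

What can you read off that drawing? In partner A, C1 carries the formal negative charge, N5 carries the formal positive charge, and C4 is joined to N5 by the double bond. In partner B, C3 bears the methoxy group and C2 bears the methyl group. Two bonds form, C4-C2 and C1-C3. C4-N5 drops to a single bond, and C2-C3 drops to a single bond too. The product is a five-membered ring of C1, N5, C4, C2 and C3, and N5 keeps its methyl group.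

What would somebody with only this in hand reason? The forecaster reasoned that partner A carried only a methyl on nitrogen and no stabilising group at either end. It thought partner A would therefore add quickly to almost any alkene. The forecaster concluded that such a reactive partner and a strongly exothermic ring closure would give an early transition state with both forming bonds still long. The forecaster expected a barrier somewhat raised by the two substituents on the alkene.

And the two contacts, how should they compare? The forecaster reasoned that the methoxy oxygen pushed electron density onto C2. It thought C2 would behave as the nucleophilic end and would pair with the electrophilic carbon C4. The forecaster inferred that C4-C2 would be the shorter contact at the transition state and that C1-C3 would be the longer one.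

Now open the calculation, and take the saddle point itself. It carries a single imaginary frequency of 344i cm-1, and the path runs in one stage. Watch the atoms move along that mode: of the stretching of the two forming bonds in the imaginary mode, C4-C2 makes up 64%.

Where do the atoms stand at that point? Take the contact between the iminium carbon and the alkene carbon bearing the methyl group. The optimised structure has C4-C2 at 2.36 Å at the transition state. The forecast of 2.22 Å for C4-C2 proved 0.14 Å too short, which counts as a hit.

At the other pair of atoms you find C1-C3 at 2.54 Å. The forecast of 2.38 Å for C1-C3 proved 0.16 Å too short.

Side by side, C4-C2 at the transition state, 2.36 Å, is shorter than C1-C3, 2.54 Å. For scale, the finished ring has C4-C2 at 1.53 Å at the product end of the path and C1-C3 at 1.55 Å.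

Lengths alone leave open how far the bonding has come, so turn to the electrons. You need one convention here: bond orders are Wiberg bond orders in the IAO basis and charges are IAO charges, at B3LYP-D3(BJ)/def2-SVP. In the calculation, the bond order of C4-C2 at the transition state, 0.28, and that of C1-C3, 0.25, are about the same. Inside the partners you read a C4-N5 bond order of 1.33 at the transition state, a C2-C3 bond order of 1.58 and an N5-C1 bond order of 1.30.

How far is that along the way? C4-C2 stands at 26% of its change in bond order, and C1-C3 stands at 23% of its change in bond order. The two forming bonds have made 25% of their change in bond order on average. The same structure has a synchronicity of 0.93 at the transition state, and C4-C2 and C1-C3 are about equally far along at the transition state. As for the look of the saddle point, the blind forecast that the transition state would be early holds: the saddle point is early.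

What has happened to the charge by then? Partner A has given up 0.07 e of charge at the transition state, and partner B has taken up 0.07 e of charge at the transition state.

Now for the energies, and here is how to read them. Unless the sentence names something else, read every energy as electronic energy at ωB97M-V/def2-TZVP on geometries from B3LYP-D3(BJ)/def2-SVP in the gas phase and every barrier as measured from the separated molecules. The transition state computed for this step is the endo one; the exo one lies lower in energy. Endo and exo go by the alkene's methyl group here, and not by its ether group.

What does the distortion of the partners cost? The electronic distortion energy of partner B at B3LYP-D3(BJ)/def2-SVP in the gas phase, 7.8 kcal/mol, is larger than that of partner A, 6.5 kcal/mol. Against that stands an electronic interaction energy of -13.5 kcal/mol between the two distorted partners at the transition state at B3LYP-D3(BJ)/def2-SVP in the gas phase.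

And the step as a whole? The calculation returns a -70.5 kcal/mol reaction energy in electronic energy between the separate, relaxed molecules of the two sides at ωB97M-V/def2-TZVP//B3LYP-D3(BJ)/def2-SVP in the gas phase.

That leaves the question you started with: how high is the climb? The computed path has a barrier of 4.0 kcal/mol in electronic energy above the separated molecules at ωB97M-V/def2-TZVP//B3LYP-D3(BJ)/def2-SVP in the gas phase. The blind forecast of 12.0 kcal/mol for the barrier in electronic energy above the separated molecules at ωB97M-V/def2-TZVP//B3LYP-D3(BJ)/def2-SVP in the gas phase proved 8.0 kcal/mol too high.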